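Let's start with the drawing, and with what sits on the reacting atoms: `C[O:4][CH2:3][CH:9](N)[CH3:2]>>C[O:4][CH:9](N)[CH2:3][CH3:2]`. In the reactant, C9 carries the amino group and the methyl carbon C2, and its neighbour C3 is a methylene carbon that bears the methoxy oxygen O4. In the product, C9 carries the amino group and O4, while C3 carries C2. So the amino group stays where it is, and you can see two groups trading places between C3 and C9.

Which bonds change? C3-C2 forms and C9-O4 forms; C9-C2 breaks and C3-O4 breaks.

What would a forecaster make of this from the structures alone? The forecaster reasoned that both groups would cross between the two carbons at once, through a single transition state. The forecaster expected one stage on the path, with no intermediate well. It reasoned that the oxygen would bridge two carbons comfortably through its lone pairs, whereas the methyl carbon would have none to offer. The forecaster concluded that C9-O4 should change before C9-C2. It reasoned that nitrogen and oxygen on one carbon should put the product somewhat below the reactant, and that this would pull the transition state toward the middle. The forecaster expected the methyl shift to carry the main cost of the barrier.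

Now follow the path itself. What follows is electronic energy at B3LYP-D3(BJ)/def2-SVP in the gas phase wherever nothing else is named, with each barrier counted from the minimum at the reactant end of the path. One more convention: the charges are IAO charges and the bond orders are of Wiberg's kind, in the IAO basis.

Keep your eye on C9-C2 and C3-O4, the two bonds that break. 25% into the stretch of the path in which the bonds change, the electronic energy at B3LYP-D3(BJ)/def2-SVP in the gas phase stands at 78.1 kcal/mol above the minimum at the reactant end of the path; C3-C2 is 2.19 Å long (bond order 0.19), C9-O4 is 2.45 Å long (0.04), C9-C2 is 2.14 Å long (0.54), C3-O4 is 1.79 Å long (0.61).

Where does the transition state lie? The transition state comes at 37% of the stretch of the path in which the bonds change. On its character, the blind forecast that the transition state would be central holds: judged by how far the bond changes have come at the transition state, 49% on average (under 40% early, over 60% late), the transition state is central; the per cent of the stretch says where it lies on the way, which is another measure. And the bonds at that point? At the transition state, C9-C2 and C3-O4 are about equally far along, and C3-C2 is further along than C9-O4 at the transition state.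

How high is the climb? The calculation gives a barrier of 92.3 kcal/mol in electronic energy above the minimum at the reactant end of the path at ωB97M-V/def2-TZVP//B3LYP-D3(BJ)/def2-SVP in the gas phase. Beside it stands a barrier of 89.3 kcal/mol in electronic energy above the minimum at the reactant end of the path at B3LYP-D3(BJ)/def2-SVP in the gas phase. The blind forecast of 58.0 kcal/mol for the barrier in electronic energy above the minimum at the reactant end of the path at B3LYP-D3(BJ)/def2-SVP in the gas phase lies 31.3 kcal/mol under the calculated value.

Do the bonds change together or one after the other? The blind forecast that C9-O4 would change before C9-C2 along the path does not hold: along the path C9-C2 changes before C9-O4. Along the path C9-O4 lags behind C3-O4, and along the path C3-C2 changes before C9-O4. In figures, C9-C2 is half changed at 27% of the stretch of the path in which the bonds change, and C9-O4 is half changed at 69% of that stretch. The blind forecast that the path would run in one stage holds: along the path the bonds change in one stage.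

Now turn to the two bonds that form, C3-C2 and C9-O4. 98% into the stretch of the path in which the bonds change, the electronic energy at B3LYP-D3(BJ)/def2-SVP in the gas phase stands at 11.6 kcal/mol above the minimum at the reactant end of the path; C3-C2 is 1.52 Å long (bond order 1.02), C9-O4 is 1.75 Å long (0.71), C9-C2 is 2.59 Å long (0.00), C3-O4 is 2.38 Å long (0.01). The point at 98% of that stretch is not the path's end: its energy stands 18.2 kcal/mol above the minimum at the product end of the path. The step as a whole has a reaction energy in electronic energy between the minima at the two ends of the path at B3LYP-D3(BJ)/def2-SVP in the gas phase that comes to -6.6 kcal/mol.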